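I begin at the reactant end of the path, where every bond stands as drawn. The step I have to work through is `C[C@@H:6]1[CH:7]=[C:8](C2CC2)[O:1]1>>C/[CH:6]=[CH:7]/[C:8](C1CC1)=[O:1]`. I read the left side atom by atom. It holds a four-membered ring. The ring atoms are O1, C6, C7 and C8. O1 is joined to C6 and to C8. C6 carries a methyl group and a hydrogen, and it is a stereocentre. C7 carries a hydrogen. C8 carries a cyclopropyl group. The double bond of the ring is C8-C7.

Now the right side. The four-membered ring is gone. An open chain runs from the methyl group through C6 and C7 to C8. C8 is a ketone carbon, with O1 on it and the cyclopropyl group beside it. The double bond between C6 and C7 is drawn trans.

The step drawn here, read from left to right, is a four-electron ring opening of a 2H-oxete.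

I write down the changes one at a time. O1-C6 breaks. O1-C8 rises to a double bond. C7-C6 rises to a double bond. C8-C7 drops to a single bond. The cyclopropyl group and the methyl group stay as drawn on both sides.

How do I read the energies and bond orders that come next? Barriers are counted from the minimum at the reactant end of the path; unless something else is named they are given in electronic energy, in the gas phase, at B3LYP-D3(BJ)/def2-SVP. Bond orders are Wiberg bond orders in the IAO basis and charges are IAO charges.

How many stages does the path have? The path runs in one stage.

Where does the transition state lie? The transition state comes at 51% of the stretch of the path in which the bonds change. Judged by how far the bond changes have come, the transition state is central.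

How high is the saddle point? The climb comes out as a barrier of 22.2 kcal/mol in electronic energy above the minimum at the reactant end of the path at B3LYP-D3(BJ)/def2-SVP in the gas phase. The same climb at a second level stands at a barrier of 24.9 kcal/mol in electronic energy above the minimum at the reactant end of the path at ωB97M-V/def2-TZVP//B3LYP-D3(BJ)/def2-SVP in the gas phase.

The bond to look at there is O1-C6, the one bond that breaks. At 51% of the stretch of the path in which the bonds change the electronic energy at B3LYP-D3(BJ)/def2-SVP in the gas phase is 22.2 kcal/mol above the minimum at the reactant end of the path, with O1-C6 at 1.96 Å (bond order 0.52).

How far along the stretch does O1-C6 reach the midpoint of its change? O1-C6 reaches half of its change at 55% of the stretch of the path in which the bonds change.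

Then I look at O1-C6 once more. At 93% of the stretch of the path in which the bonds change the electronic energy at B3LYP-D3(BJ)/def2-SVP in the gas phase is 10.5 kcal/mol above the minimum at the reactant end of the path, with O1-C6 at 2.23 Å (bond order 0.13).

The point at 93% of that stretch is not the path's end: its energy stands 39.5 kcal/mol above the minimum at the product end of the path. The calculation gives a reaction energy of -29.0 kcal/mol in electronic energy between the minima at the two ends of the path at B3LYP-D3(BJ)/def2-SVP in the gas phase.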